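The forecaster could see the drawn structures, the bonds that change, and the setting of the calculation. It could not see a single computed energy, length or bond order. The reaction is `C=C[N+:5]([O-:7])=[CH2:8].[H][H]>>C=C[N:5]([OH:7])[CH3:8]`. On one side stand the N-vinyl compound `C=C[N+:5](=[CH2:8])[O-:7]` and dihydrogen; on the other stands one molecule, `C=C[N:5]([CH3:8])[OH:7]`. As drawn, the nitrogen N5 carries a positive formal charge and the oxygen O7 a negative one, and both charges are gone in the product. Two bonds form, C8-Ha and O7-Hb. One bond breaks, Hb-Ha. The double bond C8-N5 drops to a single bond. The reacting atoms C8, N5, O7, Hb and Ha make a ring of five atoms at the transition state.

The forecaster reasoned that the bond in dihydrogen is very strong and that dihydrogen is a poor partner in frontier orbital terms. It expected the dipole to be among the less reactive and more stabilised of its kind. The forecaster thought that bending the dipole and stretching dihydrogen would cost a good deal of energy. It expected the vinyl group to stabilise both sides by conjugation, so its effect on the barrier should be small. The forecaster assumed that the functional gives slightly low barriers, and it guessed its barrier with that in mind. On geometry, the forecaster expected the new bond to oxygen to be the shorter of the two forming contacts. It reasoned that bonds to oxygen are shorter anyway and that the basic oxygen should take up the protic hydrogen. The forecaster judged that both forming bonds would still be well above their product lengths. It also expected the reaction to release energy, and from both points it guessed an early transition state.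

The energies are electronic energies at B3LYP-D3/TZVP in the gas phase, each side as the set optimised it, each molecule on its own: the energies and the saddle point come from the RGD1 data set, which assigned the saddle point to this reaction with a trained classifier and reports no path followed from it at a DFT level. Ours are the bond orders (Wiberg, IAO basis) and the IAO charges, at B3LYP-D3(BJ)/def2-SVP on the set's geometries.

The geometry of the five-membered ring comes up to begin with. On the carbon side, the optimised saddle point has C8-Ha at 1.68 Å at the transition state. For this contact, the forecast of 1.65 Å for C8-Ha came out 0.03 Å too short, which counts as a hit. On the oxygen side, the same structure shows O7-Hb at 1.37 Å. The forecast of 1.45 Å for O7-Hb came out 0.08 Å too long, which counts as a hit. Between the two hydrogens, the saddle point keeps Hb-Ha at 0.96 Å.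

Lengths alone do not tell how much bonding there is, and the bond orders speak to that. The calculation finds that the bond order of C8-Ha at the transition state, 0.36, and that of O7-Hb, 0.39, are about the same. The breaking bond appears as Hb-Ha with a bond order of 0.51 at the transition state. In the frame of the dipole there are C8-N5 with a bond order of 1.34 and N5-O7 with a bond order of 1.15. Counted as shares of the whole change, C8-Ha stands at 39% of its change in bond order, and O7-Hb stands at 46% of its change in bond order. For the bond in dihydrogen, Hb-Ha stands at 49% of its change in bond order. Between that bond and the new one to oxygen, Hb-Ha and O7-Hb are about equally far along at the transition state. The evenness of the changes is expressed by a synchronicity of 0.93 at the transition state. Over the whole set, on average the three forming and breaking bonds stand at 44% of their change in bond order at the transition state. As to where the saddle point sits between the two sides, the blind forecast that the transition state would be early does not hold: the saddle point is central.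

Now the energies. The addition comes with a reaction energy that comes to -33.6 kcal/mol. For the back reaction, in which the product gives up dihydrogen again, there is a 59.2 kcal/mol reverse barrier above the product. In the forward direction the computed result is a 25.6 kcal/mol barrier above the separate reactants. On this height, the blind forecast of 31.0 kcal/mol for the barrier came out 5.4 kcal/mol too high.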